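In `[CH2-:1][N+:2]#[C:5]C(C)(C)C`, a tert-butyl group sits on C5, and C5 is triply bonded to N2, which carries a formal positive charge. The other neighbour of N2 is C1, a methylene end with a formal negative charge. In `[CH:7]#[CH:9]`, C7 and C9 each bear one hydrogen and are triply bonded to each other. The reaction as drawn is `CC(C)(C)[C:5]#[N+:2][CH2-:1].[CH:7]#[CH:9]>>CC(C)(C)[C:5]1=[N:2][CH2:1][CH:9]=[CH:7]1`.

Which bonds change? Two bonds form, C5-C7 and C1-C9. The product has a five-membered ring. As drawn, from left to right, this step is a 1,3-dipolar cycloaddition of a nitrile ylide to an alkyne.

How high should the barrier be? The forecaster reasoned that the filled orbital of the dipole should interact strongly with the empty orbital of the alkyne. It assumed that the bent dipole would need small distortion. A low barrier would follow from both.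

How far downhill should the step go? The forecaster argued that a dipole with formal charges and a triple bond would give way to new bonds in a five-membered ring. The release of energy should be very large.

What does the calculation say about the barrier? Any answer needs a convention: the setting, unless another is named: electronic energy, ωB97M-V/def2-TZVP//B3LYP-D3(BJ)/def2-SVP, the gas phase, with a barrier measured from the separated molecules. The calculation finds a barrier that comes to 6.7 kcal/mol above the separated molecules, in electronic energy at ωB97M-V/def2-TZVP//B3LYP-D3(BJ)/def2-SVP in the gas phase. The blind forecast of 8.0 kcal/mol for the barrier in electronic energy above the separated molecules at ωB97M-V/def2-TZVP//B3LYP-D3(BJ)/def2-SVP in the gas phase proved 1.3 kcal/mol too high, which counts as a hit.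

What happens when the kind of energy changes? Zero-point energy is the vibrational energy that a molecule keeps even in its lowest vibrational state. With zero-point energy included, the calculation has a barrier that comes to 7.5 kcal/mol above the separated molecules, in electronic energy with zero-point energy at ωB97M-V/def2-TZVP//B3LYP-D3(BJ)/def2-SVP in the gas phase. Enthalpy brings a barrier that comes to 6.9 kcal/mol above the separated molecules, in enthalpy at ωB97M-V/def2-TZVP//B3LYP-D3(BJ)/def2-SVP in the gas phase. Free energy opens with a barrier that comes to 16.2 kcal/mol above the separated molecules, in free energy (harmonic, 1 atm) at ωB97M-V/def2-TZVP//B3LYP-D3(BJ)/def2-SVP in the gas phase. Treating the low modes after Grimme yields a barrier that comes to 17.0 kcal/mol above the separated molecules, in free energy (low modes after Grimme, 1 atm) at ωB97M-V/def2-TZVP//B3LYP-D3(BJ)/def2-SVP in the gas phase. Passing to the other standard state gives a barrier that comes to 14.4 kcal/mol above the separated molecules, in free energy (harmonic, 1 M) at ωB97M-V/def2-TZVP//B3LYP-D3(BJ)/def2-SVP in the gas phase. The low modes after Grimme then lead to a barrier that comes to 15.1 kcal/mol above the separated molecules, in free energy (low modes after Grimme, 1 M) at ωB97M-V/def2-TZVP//B3LYP-D3(BJ)/def2-SVP in the gas phase.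

What do other levels of theory give on the same geometries? One set of structures, the saddle point and the minima on both sides as optimised at B3LYP-D3(BJ)/def2-SVP, gives a barrier in electronic energy above the separated molecules in the gas phase of 4.3 kcal/mol at B3LYP-D3(BJ)/def2-SVP, 7.5 kcal/mol at B3LYP/6-31G(d), 5.4 kcal/mol at B3LYP-D3(BJ)/def2-TZVP, 7.0 kcal/mol at M06-2X/def2-TZVP and 6.7 kcal/mol at ωB97M-V/def2-TZVP. Step by step, with B3LYP-D3(BJ)/def2-SVP as the reference, B3LYP/6-31G(d)//B3LYP-D3(BJ)/def2-SVP gives a barrier, counted from the separated molecules, that is 3.2 kcal/mol higher, in electronic energy in the gas phase. Next, with B3LYP-D3(BJ)/def2-SVP as the reference, B3LYP-D3(BJ)/def2-TZVP//B3LYP-D3(BJ)/def2-SVP gives a barrier, counted from the separated molecules, that is 1.1 kcal/mol higher, in electronic energy in the gas phase. Then, with B3LYP-D3(BJ)/def2-SVP as the reference, M06-2X/def2-TZVP//B3LYP-D3(BJ)/def2-SVP gives a barrier, counted from the separated molecules, that is 2.7 kcal/mol higher, in electronic energy in the gas phase.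

What does a surrounding solvent do to the barrier? The barrier, counted from the separated molecules, rises by 1.6 kcal/mol on the way from the gas phase into a conductor-like polarizable continuum model of acetonitrile, at B3LYP-D3(BJ)/def2-SVP, in electronic energy. The second solvent comes with two continuum models. The barrier, counted from the separated molecules, moves by 0.9 kcal/mol on the way from the gas phase into a conductor-like polarizable continuum model of toluene, at B3LYP-D3(BJ)/def2-SVP, in electronic energy: the two values count as about the same. The barrier, counted from the separated molecules, moves by 0.6 kcal/mol on the way from the gas phase into the SMD (solvation model based on density) continuum model of toluene, at B3LYP-D3(BJ)/def2-SVP, in electronic energy: the two values count as about the same.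

Where does the step lead? The path closes with a -94.1 kcal/mol reaction energy between the minima at the two ends of the path, in electronic energy at ωB97M-V/def2-TZVP//B3LYP-D3(BJ)/def2-SVP in the gas phase. A second figure is a -90.4 kcal/mol reaction energy between the minima at the two ends of the path, in electronic energy at B3LYP-D3(BJ)/def2-SVP in the gas phase. The calculation also has a -98.0 kcal/mol reaction energy between the separate, relaxed molecules of the two sides, in electronic energy at ωB97M-V/def2-TZVP//B3LYP-D3(BJ)/def2-SVP in the gas phase. The blind forecast of -82.0 kcal/mol for the reaction energy in electronic energy between the separate, relaxed molecules of the two sides at ωB97M-V/def2-TZVP//B3LYP-D3(BJ)/def2-SVP in the gas phase proved 16.0 kcal/mol too high.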